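The groups on the reacting atoms can be read straight from the drawing: `[CH3:6][OH:3].COc1cccc([C:1](C(F)F)=[O:9])c1>>[CH2:6]=[O:3].COc1cccc([C@H:1](C(F)F)[OH:9])c1`. The step drawn here, read from left to right, is an uncatalysed transfer of two hydrogens from an alcohol to a carbonyl group.

The alcohol is methanol, `[CH3:6][OH:3]`. Its carbon C6 carries three hydrogens, one of them H6, and is joined to O3, which carries H3. The carbonyl partner is the ketone `COc1cccc([C:1](=[O:9])C(F)F)c1`. Its carbonyl carbon C1 is double-bonded to O9 and has two further neighbours: a difluoromethyl group, whose carbon bears two fluorines and one hydrogen, and a benzene ring. That ring has a methoxy group meta to the ring carbon joined to C1. Neither C1 nor O9 carries a hydrogen on the left of the drawing.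

H6 passes from C6 to C1: H6-C6 breaks and H6-C1 forms. H3 passes from O3 to O9: O3-H3 breaks and H3-O9 forms. C6-O3 rises to a double bond, and C1-O9 drops to a single bond.

On the right, methanol has become formaldehyde, `[CH2:6]=[O:3]`, and C6 carries two hydrogens. The ketone has become the alcohol `COc1cccc([C@@H:1]([OH:9])C(F)F)c1`, in which C1 carries the former H6, the hydroxyl oxygen O9, the difluoromethyl group and the aryl ring. C1 is a stereocentre, drawn as one configuration.

One level serves throughout, B3LYP-D3(BJ)/def2-SVP, and the energies are electronic; the structures are the gas-phase ones throughout, and a solvent model is laid on them in single-point calculations; every barrier is taken from the separated molecules. From the gas phase to a conductor-like polarizable continuum model of acetonitrile this step's barrier goes from 22.2 kcal/mol to 24.0 kcal/mol: the change of medium shifts the barrier by +1.8 kcal/mol. Taking the 249 counted steps of the class together, the shifts centre on a median of +2.4 kcal/mol, with eight of ten inside +1.7 kcal/mol to +3.0 kcal/mol; this step is one of the counted; it lies within that span. Where a further step of this class comes in, add 2.4 kcal/mol to the value in the gas phase, and the result estimates that step's barrier in the conductor-like model of acetonitrile, the margin being 0.7 kcal/mol (so far does the span reach from its median); such a margin leaves the continuum model's own error aside. With this step's own numbers the rule reads 22.2 kcal/mol plus 2.4 kcal/mol, or 24.6 kcal/mol; in the conductor-like model of acetonitrile the calculation finds 24.0 kcal/mol, and that leaves 0.6 kcal/mol, inside the margin; with nothing added the gap would be 1.8 kcal/mol. B3LYP-D3(BJ)/def2-SVP puts this step's gas-phase barrier too low: on the same geometries ωB97M-V/def2-TZVP gives 31.3 kcal/mol.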